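Look at the reactant, `[H]/N=[C:4](/[C:2]#[C:7][NH2:9])[CH:5]=C`, and see what sits on the reacting atoms. C4 is the imine carbon. It carries three things: its nitrogen, the vinyl group through C5, and the alkyne through C2. C2 is joined by the triple bond to C7, and C7 bears the amino nitrogen N9. Now look at the product, `C=[CH:5][C:2]([C-:7]=[NH2+:9])=[C:4]=N`. The vinyl carbon C5 sits on C2. So C5-C2 forms and C4-C5 breaks. As drawn, C2-C7 drops from a triple to a single bond, N9-C7 and C4-C2 each rise to a double bond, and C4 becomes the middle carbon of a cumulated unit that ends in nitrogen. The product is drawn with a negative formal charge on C7 and a positive one on N9. C4, C2 and C5 make up the three-membered ring at the transition state, while N9-C7 lies outside it.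

What would you expect from these drawings alone? A forecaster who saw no number reasoned as follows. The forecaster pictured the vinyl group bridging C4 and C2 in a three-centre arrangement, and it reasoned that the whole shift should run as one passage. It expected C5 to lean over to C2 while still attached to C4, so that the new bond would change before the old one. The forecaster judged that a charge-separated product should sit above the neutral reactant, and it inferred that the transition state would be late. A bridged three-membered arrangement and an energetic product should, in the forecaster's view, make the barrier large.

Now walk the path from the reactant end. Two conventions come ahead of any number. On energies: unless something else is named, an energy here is an electronic energy at B3LYP-D3(BJ)/def2-SVP in the gas phase, and a barrier is counted from the minimum at the reactant end of the path. On bonding, the bond orders are of Wiberg's kind, in the IAO basis and the charges are IAO charges.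

Where do the three ring atoms stand at a point on the way up? Watch the two bonds to C5: 25% into the stretch of the path in which the bonds change, the electronic energy at B3LYP-D3(BJ)/def2-SVP in the gas phase stands at 44.2 kcal/mol above the minimum at the reactant end of the path; C5-C2 is 2.00 Å long (bond order 0.18), C4-C5 is 1.56 Å long (0.86).

How high is the top? The climb comes out as a 63.0 kcal/mol barrier in electronic energy above the minimum at the reactant end of the path at B3LYP-D3(BJ)/def2-SVP in the gas phase. A second level on the same geometry yields a 64.4 kcal/mol barrier in electronic energy above the minimum at the reactant end of the path at ωB97M-V/def2-TZVP//B3LYP-D3(BJ)/def2-SVP in the gas phase. As for the height, the blind forecast of 45.0 kcal/mol for the barrier in electronic energy above the minimum at the reactant end of the path at B3LYP-D3(BJ)/def2-SVP in the gas phase lies 18.0 kcal/mol under the calculated value.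

Where on the path does that top lie? The transition state comes at 45% of the stretch of the path in which the bonds change. On its position: the blind forecast that the transition state would be late does not hold: judged by how far the bond changes have come, the transition state is central.

Which of the two bonds to C5 moves ahead of the other? At the transition state, C5-C2 and C4-C5 are about equally far along. Regarding the sequence, the blind forecast that C5-C2 would change before C4-C5 along the path does not hold: along the path C5-C2 and C4-C5 change together.

Is there any pause along the way? The forecast that the path would run in one stage holds: along the path the bonds change in one stage.

Finally, go to the product end and look once again at C5 and its two partners: 98% into the stretch of the path in which the bonds change, the electronic energy at B3LYP-D3(BJ)/def2-SVP in the gas phase stands at 26.0 kcal/mol above the minimum at the reactant end of the path; C5-C2 is 1.50 Å long (bond order 0.99), C4-C5 is 2.30 Å long (0.04).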